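Note to self on one saddle point, read at several levels. Bonds to make and break in `C[C@H:8](C1CCC1)[OH:6].C[N:1]=[CH2:9]>>C[C:8](C1CCC1)=[O:6].C[NH:1][CH3:9]`: H8-C9 and H6-N1 form, H8-C8 and O6-H6 break. So H8 leaves C8 and lands on C9, and H6 leaves O6 and lands on N1. In the same step C8-O6 rises to a double bond and C9-N1 drops to a single bond. C8 carries a methyl group and a four-membered carbon ring on both sides of the arrow, and N1 keeps its methyl group; none of those groups changes a bond in the drawing. C9 is a methylene end on the left and a methyl group on the right. The step drawn here, read from left to right, is an uncatalysed transfer of two hydrogens from an alcohol to an imine.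

The saddle point and the minima on both sides were optimised at B3LYP-D3(BJ)/def2-SVP in gas phase; every other level below is a single point on those structures. Open questions for these notes: how far does the barrier differ from level to level? What does the dispersion term do to it? What does a change of basis set do with the functional held fixed? What happens when functional and basis set both change? And how far does the reaction energy differ from level to level? Convention for everything below: barriers are counted from the separated molecules; unless something else is named they are given in electronic energy, in the gas phase, at B3LYP-D3(BJ)/def2-SVP.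

Shifts come ahead of the barriers. The dispersion term on its own account: at B3LYP-D3(BJ)/def2-SVP, in electronic energy, the D3(BJ) dispersion term lowers the barrier, counted from the separated molecules, by 5.8 kcal/mol. A swap of basis set with the functional held: going from B3LYP-D3(BJ)/def2-SVP to B3LYP-D3(BJ)/6-31G(d)//B3LYP-D3(BJ)/def2-SVP, in electronic energy in the gas phase, raises the barrier, counted from the separated molecules, by 2.0 kcal/mol. Now functional and basis set both change: going from B3LYP-D3(BJ)/def2-SVP to M06-2X/def2-TZVP//B3LYP-D3(BJ)/def2-SVP, in electronic energy in the gas phase, raises the barrier, counted from the separated molecules, by 10.6 kcal/mol. The next functional on that basis set: going from B3LYP-D3(BJ)/def2-SVP to ωB97M-V/def2-TZVP//B3LYP-D3(BJ)/def2-SVP, in electronic energy in the gas phase, raises the barrier, counted from the separated molecules, by 10.6 kcal/mol. The remaining level: going from B3LYP-D3(BJ)/def2-SVP to ωB97X-D/def2-TZVP//B3LYP-D3(BJ)/def2-SVP, in electronic energy in the gas phase, raises the barrier, counted from the separated molecules, by 8.4 kcal/mol.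

Now the barriers themselves, in that order of levels, with the geometry's own level at the head. Keeping the structures of the saddle point and of the minima on both sides as B3LYP-D3(BJ)/def2-SVP gave them, the barrier in electronic energy above the separated molecules in the gas phase is 16.1 kcal/mol at B3LYP-D3(BJ)/def2-SVP, 21.9 kcal/mol at B3LYP/def2-SVP, 18.1 kcal/mol at B3LYP-D3(BJ)/6-31G(d), 26.7 kcal/mol at M06-2X/def2-TZVP, 26.7 kcal/mol at ωB97M-V/def2-TZVP and 24.5 kcal/mol at ωB97X-D/def2-TZVP.

Now the reaction energies, in the same order of levels, for the alcohol and the imine on the left and the two products on the right. The step comes with a reaction energy of -12.9 kcal/mol between the separate, relaxed molecules of the two sides, in electronic energy at B3LYP-D3(BJ)/def2-SVP in the gas phase. Next stands a reaction energy of -13.6 kcal/mol between the separate, relaxed molecules of the two sides, in electronic energy at B3LYP/def2-SVP//B3LYP-D3(BJ)/def2-SVP in the gas phase. Then comes a reaction energy of -14.1 kcal/mol between the separate, relaxed molecules of the two sides, in electronic energy at B3LYP-D3(BJ)/6-31G(d)//B3LYP-D3(BJ)/def2-SVP in the gas phase. The fourth entry is a reaction energy of -10.4 kcal/mol between the separate, relaxed molecules of the two sides, in electronic energy at M06-2X/def2-TZVP//B3LYP-D3(BJ)/def2-SVP in the gas phase. The fifth is a reaction energy of -11.5 kcal/mol between the separate, relaxed molecules of the two sides, in electronic energy at ωB97M-V/def2-TZVP//B3LYP-D3(BJ)/def2-SVP in the gas phase. The order ends with a reaction energy of -12.9 kcal/mol between the separate, relaxed molecules of the two sides, in electronic energy at ωB97X-D/def2-TZVP//B3LYP-D3(BJ)/def2-SVP in the gas phase.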